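How high is the barrier of the step `c1c2c(nc(C(N[C@H]3[C@@H]([N:1](Cc4ccc(c(c4)Cl)Cl)CCC[CH2:4][Br:5])CCCC3)=O)c1)cccc2>>c1c(C(N[C@H]2[C@H](CCCC2)[N+:1]2(CCC[CH2:4]2)Cc2ccc(c(Cl)c2)Cl)=O)nc2c(c1)cccc2.[Br-:5]`, and how long are N1-C4 and C4-Br5 at its transition state?

At first sight the forecaster pictured N1 attacking C4 from the back and expelling bromide. As drawn, the step is a displacement of bromide by an amine of the same chain, which closes a ring. In the reactant, N1 carries a benzyl group with two chlorines on its ring, a carbon of the cyclohexane ring, and a chain of four carbons that ends in C4 and Br5. The neighbouring ring carbon bears the amide nitrogen, and the amide carbonyl is joined to a quinoline. In the product, N1 is a positively charged ring atom in a five-membered ring, and bromide is the anion. N1-C4 forms and C4-Br5 breaks.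

The forecaster reasoned that turning two neutral groups into an ion pair in the gas phase should be costly. It thought the transition state would come late, with C4-Br5 stretched strongly before enough charge had built up to pay for the new bond. The tether should hold the nucleophile close, and the forecaster reasoned that little entropy would be lost beyond freezing a few chain rotors. Five-membered closure should allow a reasonably linear approach at small cost. The groups on N1 should raise the barrier a little, and the dichlorobenzyl group should make the nitrogen slightly less nucleophilic. Against this, the amide hydrogen should reach toward the departing bromide and should stabilise its growing negative charge. The quinoline amide should also stabilise the ion pair from within. The forecaster concluded that these effects should lower the barrier noticeably compared with a bare gas-phase case. It expected the carbon-bromine bond to be stretched well beyond its normal length, and it expected the forming bond to be fairly advanced but short of a finished ammonium bond.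

Energies and coordinates were taken from OrbMol v2, which is a neural network potential. Counting starts at the minimum on the reactant side, in gas-phase free energy (low modes treated after Grimme, 1 atm and 298 K). The ring closure faces a 28.0 kcal/mol barrier. The blind forecast of 20.0 kcal/mol for the barrier ended up 8.0 kcal/mol too low. The energy balance of the ring closure is a reaction energy that comes to 12.2 kcal/mol between the path's two minima, the products staying together as an ion pair. One initial conformer underlies the barrier.

Now the two bonds. GFN2-xTB provided the Wiberg bond orders. The reactant has C4-Br5 at 1.96 Å at the path's start. The saddle point has a bond order of 0.51 for C4-Br5 at the transition state and C4-Br5 measuring 2.55 Å at the transition state. The guess of 2.55 Å for C4-Br5 proved right to the printed digit. For the new bond, the product has N1-C4 of length 1.53 Å at the end of the path. The saddle point has a bond order of 0.35 for N1-C4 in the transition state and N1-C4 measuring 2.04 Å at the saddle. The guess of 2.08 Å for N1-C4 was 0.04 Å too long. The potential was built to copy ωB97M-V with def2-TZVPD. The uphill reaction energy belongs to the gas phase. A polar solvent stabilises the ammonium and bromide ions, and there such a ring closure runs downhill.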